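Look at the reacting atoms in `C/[N:5]=[C:3](\C(F)(F)F)[O:8][c:7]1ccc(-c2ccoc2)cc1>>C[N:5]([C:3](C(F)(F)F)=[O:8])[c:7]1ccc(-c2ccoc2)cc1` and read off what each one carries. Start at C3. What is on it? A trifluoromethyl group, a double bond to N5 and a single bond to O8, which gives C3 three neighbours. Now N5: it carries a methyl group, and C3 is its other neighbour. O8 also has two neighbours, C3 on one side and C7 on the other. And C7? It is a carbon of a benzene ring, with two ring carbons beside it. The ring carbon para to C7 carries a furan ring, bound through one of the furan's carbons.

What kind of molecule stands on the left, then? An aryl imidate, neutral as drawn, with the aryl group on O8. On the right you have an isomer of it, also neutral as drawn: an amide, with the trifluoromethyl group on its carbonyl carbon C3, and with N5 carrying the methyl group, C3 and C7.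

As drawn, from left to right, this step is a Chapman rearrangement.

Which bonds have to change? Compare the two sides atom by atom. C7-N5 forms. C7-O8 breaks. That is one new bond and one lost bond, and both of them end at C7. The aryl group, with its furan ring, thus moves from O8 to N5 in this one step.

What happens between C3 and its two heteroatoms? O8-C3 rises to a double bond, and O8 ends up with C3 as its one neighbour. C3-N5 drops to a single bond, and N5 ends up with three neighbours. C3 stays bonded to both of these atoms throughout the drawn change, and it keeps its trifluoromethyl group. N5 keeps its methyl group. The furan ring stays on the same ring carbon of the benzene ring, para to C7.

So four bonds change in all, and they all lie among C3, N5, O8 and C7. Where do these bonds stand at the saddle point, on the path from the imidate to the amide?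

How far a bond has come means the share that it has made of its change in Wiberg bond order between the path's two ends; energies are electronic, at B3LYP-D3(BJ)/def2-SVP, in the gas phase, counted from the minimum at the reactant end of the path. The step has a barrier of 43.7 kcal/mol and a reaction energy of -19.3 kcal/mol. At the saddle point C7-N5 measures 1.93 Å (bond order 0.46) and C7-O8 measures 1.81 Å (bond order 0.50). On the mean the two forming and breaking bonds have come 47% of their way at the saddle point; the 111 steps of its class computed alike show a median of 46%, eight of ten between 45% and 47%: this step lies at the upper edge of that span, within a point of its end. Halved at the median of their reaction energies, -18.7 kcal/mol, these steps show a median of 46% at the saddle points of the more downhill half and of 46% in the other half: within a point of each other: in this class the two halves do not part; this step is of the more downhill half. Over 116 classes computed alike the classes' saddle points lie at a median of 27% in the most downhill third of the classes, by their median reaction energies (-107.7 kcal/mol to -31.9 kcal/mol), of 40% in the middle third and of 51% in the third at the uphill end (-6.0 kcal/mol to +37.8 kcal/mol); this step's class, at -18.7 kcal/mol, stands in the middle third; for related steps textbooks know this direction, the more downhill the earlier the saddle point, as the Hammond postulate. Within one point of the median of this step's class: there lie eight of ten or more of its steps, and so much a next step of the class has to allow for.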